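`C1CC(C[CH2:8][N+:9]#[C-:4])C1`

A methylene carbon, C8, and the two atoms of an isocyanide group, N9 and C4, are the reacting atoms in `C1CC(C[CH2:8][N+:9]#[C-:4])C1>>C1CC(C[CH2:8][C:4]#[N:9])C1`. As drawn, from left to right, this step is a rearrangement of an isocyanide to a nitrile.

What does the reactant carry beyond those three atoms? `[C-]#[N+]CCC1CCC1` is a four-membered ring of carbon atoms with a two-carbon chain on one ring carbon. That ring carbon bears one hydrogen, and each of the other three ring carbons bears two. Both chain carbons are methylene groups.

Where does C8 stand in that chain? C8 is the chain's outer methylene carbon. It bears two hydrogens, a bond to the inner methylene carbon, and a bond to N9. One methylene carbon stands between C8 and the ring.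

What sits on N9 and C4? N9 carries a formal positive charge and has two neighbours: C8 by a single bond, C4 by a triple bond. C4 carries a formal negative charge, stands at the end of the molecule and bears no hydrogen; N9 is its one neighbour.

Which bonds change? Two: C8-C4 forms and C8-N9 breaks. The hydrogens on C8, the inner methylene carbon and the ring keep every bond they have as drawn. No atom enters or leaves, so reactant and product are isomers.

What is new in the product? `[N:9]#[C:4][CH2:8]CC1CCC1` has C8-C4 as its new bond. C4 now bears C8, N9 stands at the end of the molecule, joined to C4 alone by the triple bond, and the drawing carries neither formal charge.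

Counted from the reactant at its lowest located minimum: electronic energies, gas phase, geometries from B3LYP-D3(BJ)/def2-SVP throughout. -0.2 kcal/mol: by so much this step's barrier moves from B3LYP/def2-SVP, 43.5 kcal/mol, to B3LYP-D3(BJ)/def2-SVP, 43.3 kcal/mol. Among the 192 steps of its class computed alike the median move is +0.2 kcal/mol; between -0.1 kcal/mol and +0.4 kcal/mol lie eight of ten: this step lies under the lower end of that span. The class's median move, +0.2 kcal/mol, is small: what counts on a next step of this class computed alike is the allowance: the barrier at B3LYP/def2-SVP with the median added came within 0.3 kcal/mol of the barrier at B3LYP-D3(BJ)/def2-SVP in eight of ten or more of these steps. Tried on this step: 43.7 kcal/mol expected, 43.3 kcal/mol found at B3LYP-D3(BJ)/def2-SVP: off by 0.4 kcal/mol, outside the allowance.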